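The bonds to make and to break can be read from the drawing, `CC(=O)O/[CH:1]=[CH:2]\[CH2:8][O:5][C:6](C(F)(F)F)=[NH:7]>>CC(=O)O[C@H:1]([CH:2]=[CH2:8])[NH:7][C:6](C(F)(F)F)=[O:5]`: N7-C1 forms and O5-C8 breaks. The step drawn here, read from left to right, is a [3,3]-sigmatropic rearrangement of an allylic imidate to an amide (the Overman type). C1 carries the acetoxy group on both sides of the arrow, and C6 carries the trifluoromethyl group on both sides. The drawing demands changes elsewhere as well: C6-O5 rises to a double bond, C8-C2 rises to a double bond, N7-C6 drops to a single bond and C2-C1 drops to a single bond. At the saddle point the reacting atoms C1, C2, C8, O5, C6 and N7 form a ring of six atoms, a chair.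

What has to be known about any barrier for this step? To begin with, where its structures come from. The saddle point and the minima on both sides were optimised at B3LYP-D3(BJ)/def2-SVP, and every other level named below is a single point on those geometries. That leaves three questions for a sceptic. How high is the saddle point at the level that found it? What happens to that number when the basis set is exchanged and the functional kept? And what happens when the functional is exchanged and the new basis set kept?

Energies are given in electronic energy at B3LYP-D3(BJ)/def2-SVP in the gas phase and a barrier is counted from the reactant at its lowest located minimum, unless something else is named. The starting number is a barrier of 28.3 kcal/mol in electronic energy above the reactant at its lowest located minimum at B3LYP-D3(BJ)/def2-SVP in the gas phase. With the basis set exchanged, the single points on those geometries give a barrier of 29.0 kcal/mol in electronic energy above the reactant at its lowest located minimum at B3LYP-D3(BJ)/def2-TZVP//B3LYP-D3(BJ)/def2-SVP in the gas phase. With the functional exchanged on that basis set, the calculation yields a barrier of 34.1 kcal/mol in electronic energy above the reactant at its lowest located minimum at ωB97M-V/def2-TZVP//B3LYP-D3(BJ)/def2-SVP in the gas phase. Another functional on that basis set brings a barrier of 35.7 kcal/mol in electronic energy above the reactant at its lowest located minimum at ωB97X-D/def2-TZVP//B3LYP-D3(BJ)/def2-SVP in the gas phase.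

What about the other end of the path? The product holds N7-C1 in place of O5-C8, and the structures at both ends stay those of the one optimisation. How does the product stand against the reactant at each level? The level of the geometry has a -18.4 kcal/mol reaction energy in electronic energy between the reactant and the product, each at its lowest located minimum at B3LYP-D3(BJ)/def2-SVP in the gas phase. The exchanged basis set has a -16.9 kcal/mol reaction energy in electronic energy between the reactant and the product, each at its lowest located minimum at B3LYP-D3(BJ)/def2-TZVP//B3LYP-D3(BJ)/def2-SVP in the gas phase. Next comes a -17.1 kcal/mol reaction energy in electronic energy between the reactant and the product, each at its lowest located minimum at ωB97M-V/def2-TZVP//B3LYP-D3(BJ)/def2-SVP in the gas phase, and then a -17.7 kcal/mol reaction energy in electronic energy between the reactant and the product, each at its lowest located minimum at ωB97X-D/def2-TZVP//B3LYP-D3(BJ)/def2-SVP in the gas phase.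

One question remains for the barrier: how large is each shift against the level of the geometry? Taking the levels in the same order, in electronic energy in the gas phase, the change from B3LYP-D3(BJ)/def2-SVP to B3LYP-D3(BJ)/def2-TZVP//B3LYP-D3(BJ)/def2-SVP moves the barrier, counted from the reactant at its lowest located minimum, by 0.7 kcal/mol: the two values count as about the same. Next in line, in electronic energy in the gas phase, the change from B3LYP-D3(BJ)/def2-SVP to ωB97M-V/def2-TZVP//B3LYP-D3(BJ)/def2-SVP raises the barrier, counted from the reactant at its lowest located minimum, by 5.8 kcal/mol. Last in line, in electronic energy in the gas phase, the change from B3LYP-D3(BJ)/def2-SVP to ωB97X-D/def2-TZVP//B3LYP-D3(BJ)/def2-SVP raises the barrier, counted from the reactant at its lowest located minimum, by 7.4 kcal/mol.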